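`C[SiH:1](C)[C:2](c1ccncc1)=[O:4]>>C[SiH:1](C)[O:4][C:2]c1ccncc1`

`C[SiH:1](C)[C:2](c1ccc(Cl)cc1)=[O:4]>>C[SiH:1](C)[O:4][C:2]c1ccc(Cl)cc1`

As drawn, from left to right, either reaction is a 1,2-shift of silicon from carbon to oxygen in an acylsilane.

The single change between the two starting materials lies in the six-membered ring on C2: a ring nitrogen in the 4-pyridyl member stands where the 4-chlorophenyl member has a ring carbon bearing chlorine. Each molecule is a ketone with silicon on one side of the carbonyl and the ring on the other. Si1 holds two methyl groups and one hydrogen and is bonded to the carbonyl carbon C2, and C2 is double-bonded to O4. In both reactions the Si1-O4 bond forms and the Si1-C2 bond breaks. The C2-O4 bond drops to a single bond. The ring is bonded directly to C2, an atom that loses a bond, and the ring nitrogen or the chlorine-bearing carbon sits across the ring from the point of attachment, three ring bonds away. In each product, Si1 still carries its two methyl groups and its hydrogen, and O4 now links it to C2. C2 is left with two bonds, one to O4 and one to the ring, so each product is a siloxycarbene.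

Gaps of 1.0 kcal/mol or less are left uncalled; the zero of both barriers is the reactant at its lowest located minimum; each structure is the one optimised at B3LYP-D3(BJ)/def2-SVP, whatever the level of its energy; the kind of energy and the medium stay the same throughout: electronic energy, in the gas phase. For the 4-pyridyl member the barrier at B3LYP-D3(BJ)/def2-SVP is 37.3 kcal/mol, for the 4-chlorophenyl member it is 36.0 kcal/mol; between the two lies a gap of 1.3 kcal/mol, the 4-chlorophenyl member being the lower. At B3LYP-D3(BJ)/def2-TZVP, the 4-pyridyl member has a barrier of 33.8 kcal/mol and the 4-chlorophenyl member one of 32.3 kcal/mol, a gap of 1.5 kcal/mol with the 4-chlorophenyl member as the lower. Between B3LYP-D3(BJ)/def2-SVP and B3LYP-D3(BJ)/def2-TZVP the two barriers move by -3.5 kcal/mol (the 4-pyridyl member) and -3.7 kcal/mol (the 4-chlorophenyl member); the gap, the 4-chlorophenyl member's barrier less the 4-pyridyl member's, goes from -1.3 kcal/mol to -1.5 kcal/mol: a move of 0.2 kcal/mol. Among 98 counted pairs that 80 reactions of the class form, the same change of level moves a barrier by 3.5 kcal/mol in the median and a pair's gap by 0.2 kcal/mol, sizes without sign; eight of ten gaps move by 0.5 kcal/mol or less; 60 of the pairs have a gap that is called at B3LYP-D3(BJ)/def2-SVP: at B3LYP-D3(BJ)/def2-TZVP the order is kept in 57 of these, turned round in none and too close to call in 3; the count holds this pair too. For a further pair of this class, the estimate of the gap at B3LYP-D3(BJ)/def2-TZVP is the gap at B3LYP-D3(BJ)/def2-SVP, to within 0.5 kcal/mol in eight cases of ten; a single barrier is another matter: its median move, 3.5 kcal/mol, is at least twice the gap's, 0.2 kcal/mol; what is counted is how the change of level carries through a pair, not the error of either level. With 0.2 kcal/mol, the move of this pair's gap lies within the 0.5 kcal/mol that eight of ten keep; and the order stands: the lower barrier is the 4-chlorophenyl member's at B3LYP-D3(BJ)/def2-SVP and at B3LYP-D3(BJ)/def2-TZVP.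

How often such an estimate holds was counted on some computed cases of the class; for further cases it may hold less often.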